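`C1CC[CH:2]=[C:1]([CH:3]=[CH2:4])C1.[CH2:8]=[S:9]`

Of C2-C8, C4-S9, C8-S9, C2-C1, C3-C4 and C1-C3, which bonds have to be made and which have to be given up in `C1CC[CH:2]=[C:1]([CH:3]=[CH2:4])C1.[CH2:8]=[S:9]>>C1CC[C@@H:2]2[C:1](=[CH:3][CH2:4][S:9][CH2:8]2)C1`?

The step drawn here, read from left to right, is a hetero-Diels-Alder reaction of a diene with a thiocarbonyl compound.

What stands on the left? The diene `[CH2:4]=[CH:3][C:1]1=[CH:2]CCCC1` is a cyclohexene ring with a vinyl group on the ring carbon C1. Its ring double bond is C2-C1, its vinyl double bond is C3-C4, and the single bond C1-C3 joins the two. The partner `[CH2:8]=[S:9]` is thioformaldehyde, in which the methylene carbon C8 is double-bonded to the sulfur S9.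

What stands on the right? The product `[CH:3]1=[C:1]2CCCC[C@H:2]2[CH2:8][S:9][CH2:4]1` is one molecule with two six-membered rings that share the C2-C1 bond. One ring is all carbon; the other holds the sulfur, in the sequence C2, C1, C3, C4, S9, C8.

Which bonds are new, and which are gone? C2-C8 forms and C4-S9 forms, each as a single bond between the two molecules. C8-S9 drops to a single bond, and so do C2-C1 and C3-C4. C1-C3 rises to a double bond. Three double bonds are gone and one new double bond stands in their place.

What sits at the atoms that gain a partner? C2 carries one hydrogen and is drawn as a stereocentre of one hand in the product. C4 is the methylene end of the vinyl group. C8 carries two hydrogens, and S9 carries no substituent.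

A single level serves throughout, B3LYP-D3(BJ)/def2-SVP in the gas phase, for geometries and harmonic frequencies too; the two reaction energies told here are taken between the separate, relaxed molecules of the two sides, as the product side's energy less the reactant side's; the class is one in which two molecules become one; 298.15 K, every species an ideal gas at 1 atm; the entropy term means minus the temperature times the entropy of the product side less that of the reactant side, so lost entropy shows as a plus.

In electronic energy the reaction energy is -45.4 kcal/mol, in free energy -27.6 kcal/mol: this step's correction comes to +17.8 kcal/mol.

Two molecules end as one, so free motion has turned into vibration: the entropy term alone comes to +14.1 kcal/mol; zero-point energy and thermal enthalpy make up the other +3.7 kcal/mol of the correction.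

Class aside, over 30,148 computed steps in which two molecules become one, none larger than 28 non-hydrogen atoms, the corrections centre on a median of +18.1 kcal/mol, with four in five between +16.0 kcal/mol and +19.8 kcal/mol; so the rule by the count of molecules reads, for a step of no known class: its electronic reaction energy plus 18.1 kcal/mol, with 2.1 kcal/mol as the margin. That margin comes from the classes counted, most of them cycloadditions, and does not hold for every class: many steps that join two molecules add only about 15 kcal/mol.

Counting this class alone, 160 steps give a median correction of +17.9 kcal/mol, four in five between +16.9 kcal/mol and +18.9 kcal/mol; this step's own correction lies inside that range.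

On a further step of the class the estimate of the reaction energy in free energy is its electronic reaction energy plus 17.9 kcal/mol, with a margin of 1.0 kcal/mol (that range's widest reach from the median: at least four in five of the counted corrections are inside that margin); it is the correction's spread that the margin measures: how accurate the reaction energy is at this level is another matter.

Worked on this step, the rule by the count of molecules gives -27.3 kcal/mol; the calculation has -27.6 kcal/mol; the two lie 0.3 kcal/mol apart, inside the count's margin of 2.1 kcal/mol.

The class's rule on this step: -45.4 kcal/mol plus 17.9 kcal/mol gives -27.5 kcal/mol, which lies 0.1 kcal/mol from the computed -27.6 kcal/mol, inside the class's margin of 1.0 kcal/mol; on this step the class's rule is the closer of the two.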